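What bonds change in the step `C[C@@H:7]([C:8](C1CC1)=[O:1])[Si:6](C)(C)C>>C/[CH:7]=[C:8](\C1CC1)[O:1][Si:6](C)(C)C`, and how far does its barrier depend on the way it is computed? The reactant `C[C@@H:7]([C:8](=[O:1])C1CC1)[Si:6](C)(C)C` is a ketone with a silyl group on the carbon next to the carbonyl group. Its carbonyl carbon C8 carries a double bond to O1, a cyclopropyl group and the neighbouring carbon C7. C7 is a stereocentre: it bears a methyl group, one hydrogen, C8 and the silicon atom Si6. Si6 belongs to a trimethylsilyl group, with three methyl groups besides its bond to C7. The cyclopropyl group is a ring of three carbon atoms. O1 is bonded to C8 alone. The step drawn here, read from left to right, is a 1,3-shift of a silyl group from carbon to oxygen.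

The chain of atoms in question runs from C7 through C8 to O1, and Si6 stands on one end of it in the reactant and on the other end in the product. Si6-C7 breaks, and the new bond Si6-O1 forms. C8-O1 drops to a single bond, and C7-C8 rises to a double bond. These four are the only bonds that change: the cyclopropyl group stays on C8, the methyl group and the hydrogen stay on C7, and Si6 keeps its three methyl groups. The product `C/[CH:7]=[C:8](/[O:1][Si:6](C)(C)C)C1CC1` is a silyl enol ether. The stereocentre at C7 is gone, and as drawn the methyl group on C7 and O1 stand on opposite sides of the new double bond.

On geometries from B3LYP-D3(BJ)/def2-SVP throughout: electronic energies in the gas phase, with barriers from the reactant at its lowest located minimum. 31.0 kcal/mol at B3LYP/def2-SVP, 32.2 kcal/mol at B3LYP-D3(BJ)/def2-SVP: this step's barrier moves by +1.2 kcal/mol between the two. Of its class 83 steps are computed alike: for them that move has a median of +1.0 kcal/mol, and eight of ten lie between +0.1 kcal/mol and +1.7 kcal/mol: this step lies inside that span. In eight of ten or more of these steps the class's median, added to the barrier at B3LYP/def2-SVP, gave the barrier at B3LYP-D3(BJ)/def2-SVP to within 0.9 kcal/mol: on a next step of the class computed alike allow for that much. On this step itself 31.0 kcal/mol with the median added gives 32.0 kcal/mol, 0.2 kcal/mol from the 32.2 kcal/mol at B3LYP-D3(BJ)/def2-SVP: within that allowance; with nothing added the two barriers lie 1.2 kcal/mol apart; this step is one of the 83 steps counted.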